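`C[C:9]1=[C:3](Br)[C@H:1]2[O:2][C:5](=O)[C@:8]1(F)[CH:6]=[CH:7]2`

Which bonds have to be broken and which have to be made, C8-C5 and C1-O2 among them, in `C[C:9]1=[C:3](Br)[C@H:1]2[O:2][C:5](=O)[C@:8]1(F)[CH:6]=[CH:7]2>>O=[C:5]=[O:2].C[c:9]1[c:8](F)[cH:6][cH:7][cH:1][c:3]1Br`?

As drawn, from left to right, this step is a retro-Diels-Alder loss of carbon dioxide from the bicyclic adduct of a 2-pyrone and an alkyne.

Two bonds break: C8-C5 and C1-O2. The reactant, the one molecule on the left, has two bridgeheads, C1 and C8, spanned by three bridges: O2 and C5, with C5 a carbonyl carbon; C3 and C9, joined by a double bond; and C6 and C7, joined by a double bond. C8 carries the fluorine, C1 a hydrogen, C3 the bromine and C9 the methyl group. Cleaving C8-C5 and C1-O2 frees O2 and C5 as carbon dioxide, in which O2-C5 gains double-bond character and C5 has two double bonds to oxygen. The product side holds no bond between atoms that were unbonded in the reactant. The second product is a substituted benzene whose ring consists of C1, C3, C9, C8, C6 and C7. C8-C6, C8-C9, C7-C1 and C1-C3, drawn single in the reactant, gain double-bond character, and C6-C7 and C9-C3, drawn double in the reactant, become bonds of the benzene ring.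

Both reaction energies are taken between the separate, relaxed molecules of the two sides, the reactant side's energy being taken off the product side's; energies, geometries and harmonic frequencies alike come from B3LYP-D3(BJ)/def2-SVP, gas phase; in this class one molecule becomes two. This step's reaction energy: -50.0 kcal/mol in electronic energy, -51.8 kcal/mol with zero-point energy; the correction is -1.8 kcal/mol. Every vibration keeps some energy even at absolute zero, its zero-point energy; one molecule ends as two, so some vibrations have turned into free motion, and the product side holds less zero-point energy. Whatever the class, over 8,144 computed steps in which one molecule becomes two, the largest with 24 non-hydrogen atoms, the corrections have their median at -3.8 kcal/mol; -5.0 kcal/mol to -2.4 kcal/mol holds four in five; a step of an unknown class can go by this: take 3.8 kcal/mol off its electronic reaction energy, give or take 1.4 kcal/mol. -2.1 kcal/mol is the median correction of 367 counted steps of this one class; four in five of them lie from -2.4 kcal/mol to -1.6 kcal/mol; this step's own correction lies inside that range. On a further step of the class the estimate of the reaction energy with zero-point energy is its electronic reaction energy less 2.1 kcal/mol, give or take 0.5 kcal/mol (how far that range reaches from its median); the two margins come from how far the corrections scatter; the error of the level itself is in neither. Here the rule by the count of molecules yields -53.8 kcal/mol and the calculation -51.8 kcal/mol: a gap of 2.0 kcal/mol, outside that rule's margin of 1.4 kcal/mol. The class's rule, worked likewise: -50.0 kcal/mol less 2.1 kcal/mol gives -52.1 kcal/mol, 0.3 kcal/mol from the computed -51.8 kcal/mol, inside the class's margin of 0.5 kcal/mol; the nearer estimate is the class's.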